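`N[C-](N)[N:7]([N:5]=[NH2+])[CH3:4]>>NC(N)=[N:7][N:5](N)[CH3:4]`

As drawn, the reactant is a chain in which a carbon with a formal negative charge carries two amino groups and a third nitrogen. That nitrogen holds a methyl group and a further nitrogen, which is doubly bonded to a terminal, formally positive nitrogen. In the product the methyl group sits on the neighbouring nitrogen. C4-N5 forms and C4-N7 breaks.

In the order reactant end of the path, transition state, product end, the bonds that change have these Wiberg orders (IAO basis, at B3LYP-D3(BJ)/def2-SVP): C4-N5 0.02, 0.43, 1.02; C4-N7 0.97, 0.53, 0.01.

The synchronicity at the transition state is 0.94: it is counted over the bonds that form or break (C4-N5 and C4-N7), and 1 would mean that all of them have gone through the same share of their change in bond order.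

C4-N7 is the bond from the methyl carbon to the nitrogen attached to the carbon that bears the two amino groups. In the mode that belongs to the single imaginary frequency of 805i cm-1 at the transition state, C4-N7 has the largest share of the stretching of the two forming and breaking bonds: 74%.

The IAO charges on the labelled atoms, at B3LYP-D3(BJ)/def2-SVP, in e, again at the reactant end of the path, the transition state and the product end: N7 0.06, -0.19, -0.36; C4 -0.27, -0.20, -0.27; N5 -0.42, -0.26, -0.06.

N7 is singly bonded to the diamino carbon in the reactant and doubly bonded to it in the product. In the calculation, among the labelled atoms N7 has become more negative by 0.25 e on the way to the transition state, more than any other.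

N5 is the middle nitrogen of the chain of three nitrogens, drawn with a double bond to the terminal nitrogen in the reactant and with a single bond to an amino group in the product. For this atom the computed charges show that among the labelled atoms N5 has become more positive by 0.16 e on the way to the transition state, more than any other.

By the transition state about half of the shift in charge on the labelled atoms has taken place.

For the passage of the methyl group from one nitrogen to its neighbour, the calculation gives a barrier of 54.6 kcal/mol in electronic energy above the minimum at the reactant end of the path at ωB97M-V/def2-TZVP//B3LYP-D3(BJ)/def2-SVP in the gas phase.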